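`N#C[C:8]1=[C:5](C#N)[C@H:4]2[CH2:2][CH2:10][C@@H:1]1[CH:3]=[C:11]2c1ccccn1`

One cyano group on C5, one on C8 and a pyridine ring on C11, bonded there through the ring carbon next to its nitrogen: those are the groups on the reactant of `N#C[C:8]1=[C:5](C#N)[C@H:4]2[CH2:2][CH2:10][C@@H:1]1[CH:3]=[C:11]2c1ccccn1>>N#C[c:8]1[c:5](C#N)[cH:4][c:11](-c2ccccn2)[cH:3][cH:1]1.[CH2:2]=[CH2:10]`. The step drawn here, read from left to right, is a retro-Diels-Alder loss of an alkene from a bicyclooctadiene to an arene.

The reactant, `N#C[C:5]1=[C:8](C#N)[C@H:1]2[CH:3]=[C:11](c3ccccn3)[C@@H:4]1[CH2:2][CH2:10]2`, has two bridgehead carbons, C1 and C4, each bearing one hydrogen. Three bridges of two carbons join them. One bridge is C5-C8, a double bond with a cyano group at each end; C5 is bonded to C4 and C8 to C1. The second is C3-C11, also a double bond; C3 bears a hydrogen and is bonded to C1, while C11 bears the pyridine ring and is bonded to C4. The third is the saturated bridge of C2 and C10, two methylene carbons, with C2 bonded to C4 and C10 to C1. Hydrogens alone sit on C2 and C10. Both cyano groups and the pyridine ring stand on carbons next to the bridgeheads, and none stands on a bridgehead itself.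

Two bonds break in this step, C4-C2 and C1-C10, the two that tie the saturated bridge to the bridgeheads. C10-C2 rises to a double bond, and these two carbons leave as ethene, `C=C`. The other product, `N#C[c:8]1[cH:1][cH:3][c:11](-c2ccccn2)[cH:4][c:5]1C#N`, has a new benzene ring of C1, C3, C11, C4, C5 and C8: C4-C5, C4-C11, C8-C1 and C1-C3 gain double-bond character, and C1, C3 and C4 each bear one hydrogen.

Barriers from the reactant at its lowest located minimum, in electronic energy, in the gas phase, on geometries optimised at B3LYP-D3(BJ)/def2-SVP. Between B3LYP/def2-SVP and B3LYP-D3(BJ)/def2-SVP this step's barrier moves by -1.4 kcal/mol: from 32.0 kcal/mol to 30.6 kcal/mol. Over 112 steps of the class, computed alike, that change has a median of -1.1 kcal/mol; its middle eight tenths run from -1.5 kcal/mol to -0.8 kcal/mol: this step lies inside that span. For a next step of this class computed alike: add the class's median to the barrier at B3LYP/def2-SVP and allow for 0.4 kcal/mol: in eight of ten or more of these steps the sum lay that near the barrier at B3LYP-D3(BJ)/def2-SVP. This step's own sum, 30.9 kcal/mol, misses its barrier at B3LYP-D3(BJ)/def2-SVP by 0.3 kcal/mol: within the allowance; with nothing added the two barriers lie 1.4 kcal/mol apart; this step is itself among the 112 steps counted.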